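`[CH:2]#[N+:7][O-:9].O=C/[CH:4]=[CH:1]/c1ccco1`

Student: How far does the barrier of this cycloaddition depend on the level at which it is evaluated?

Tutor: Begin with the ring of five atoms in which the bonds change: C2, N7 and O9 of `[CH:2]#[N+:7][O-:9]`, and C1 and C4 of `O=C/[CH:4]=[CH:1]/c1ccco1`. C2 and O9 are the two ends of the three-atom partner. C1 carries the furyl group and C4 carries the aldehyde group. In going to `O=C[C@H:4]1[O:9][N:7]=[CH:2][C@@H:1]1c1ccco1`, C2-C1 forms and O9-C4 forms. C2-N7, drawn as a triple bond, becomes a double bond, and C1-C4 drops to a single bond. At the saddle point that joins these five reacting atoms, the aldehyde carbonyl group is s-cis to the reacting C1-C4 double bond.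

The saddle point and the minima on both sides were optimised at B3LYP-D3(BJ)/def2-SVP, and every other level is a single point on those geometries. What does each of the other levels do to the barrier, and how high is it at each?

A convention comes before any energy: barriers are counted from the separated molecules; unless something else is named they are given in electronic energy, in the gas phase, at B3LYP-D3(BJ)/def2-SVP.

Take the dispersion term to begin with: at B3LYP-D3(BJ)/def2-SVP, in electronic energy, the D3(BJ) dispersion term lowers the barrier, counted from the separated molecules, by 6.3 kcal/mol.

Now leave the geometry's own level for a different one, with its own basis set: set against B3LYP-D3(BJ)/def2-SVP, M06-2X/6-31G(d)//B3LYP-D3(BJ)/def2-SVP raises the barrier, counted from the separated molecules, by 2.6 kcal/mol, both in electronic energy in the gas phase.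

With the next basis set on the same name, set against B3LYP-D3(BJ)/def2-SVP, M06-2X/6-311+G(d,p)//B3LYP-D3(BJ)/def2-SVP raises the barrier, counted from the separated molecules, by 4.8 kcal/mol, both in electronic energy in the gas phase.

For the remaining level, set against B3LYP-D3(BJ)/def2-SVP, ωB97M-V/def2-TZVP//B3LYP-D3(BJ)/def2-SVP raises the barrier, counted from the separated molecules, by 4.0 kcal/mol, both in electronic energy in the gas phase.

Those are the shifts; the barriers themselves are still to be told. For this one saddle point, the barrier in electronic energy above the separated molecules in the gas phase, always with the saddle point and the minima on both sides as optimised at B3LYP-D3(BJ)/def2-SVP, comes to 11.7 kcal/mol at B3LYP-D3(BJ)/def2-SVP, 17.9 kcal/mol at B3LYP/def2-SVP, 16.4 kcal/mol at M06-2X/6-311+G(d,p), 14.2 kcal/mol at M06-2X/6-31G(d) and 15.6 kcal/mol at ωB97M-V/def2-TZVP.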